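`CC1=[N:7][C:2](=[CH2:5])[C:1](=O)O1`

C2 bears an exocyclic methylene group, C5, and stands next to the ester carbonyl carbon C1 and the ring nitrogen N7; the step as drawn is `CC1=[N:7][C:2](=[CH2:5])[C:1](=O)O1>>CC1=[N+:7]=[C-:2][CH2:5][C:1](=O)O1`. A carbon-carbon bond forms, a carbon-carbon bond breaks, a carbon-nitrogen single bond becomes a double bond and a carbon-carbon double bond becomes a single bond: this step and the other members of its class, steps that start from one molecule, taken from a public data set and computed anew, share this pattern of bonds. The class takes in which changing bonds share an atom and leaves out all else in a structure; in size the members go up to 10 non-hydrogen atoms. The reactant `[CH2:5]=[C:2]1[N:7]=C(C)O[C:1]1=O` is a five-membered ring: C1, C2, N7, an unlabelled carbon that bears a methyl group and is doubly bonded to N7, and a ring oxygen that links this carbon to C1. C1 bears a carbonyl oxygen besides the ring oxygen. The two hydrogens of the methylene group stand on C5, and C2 bears no hydrogen. Two carbon-carbon bonds change at C1: C1-C5 forms and C1-C2 breaks, which carries C5 into the ring. At C2, C2-N7 rises to a double bond and C2-C5 drops to a single bond. The product `CC1=[N+:7]=[C-:2][CH2:5][C:1](=O)O1` is a six-membered ring in which the methylene carbon C5 links C1 and C2. C2 now bears a formal negative charge and N7, with two double bonds, a formal positive charge. The two barriers are taken from the minimum at the reactant end of the path; one level serves throughout, B3LYP-D3(BJ)/def2-SVP in the gas phase, for geometries and harmonic frequencies too; in this class one molecule passes through the saddle point. To the electronic barrier is added the change in zero-point energy, the energy that a molecule's vibrations keep even at absolute zero. This step's barrier is 75.0 kcal/mol in electronic energy and 73.2 kcal/mol with zero-point energy: a correction of -1.8 kcal/mol. The class is counted over 110 steps: their median correction is -2.0 kcal/mol, and four in five of them fall between -2.6 kcal/mol and -1.6 kcal/mol; the step told here lies inside that range. For a further step of the class: its electronic barrier less 2.0 kcal/mol, margin 0.6 kcal/mol: enough in at least four of five counted steps. On this step the rule predicts 73.0 kcal/mol, the calculation finds 73.2 kcal/mol, 0.2 kcal/mol away, inside the margin.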